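Student: In `C[N:9]1[CH2:1][C:8](C)(C)[C:2]1=O>>C[N:9]=[C:2]=O.C[C:8](C)=[CH2:1]` one saddle point seems to carry several barriers, so what does "the barrier" actually mean?

Tutor: Begin with the bonds. C8-C2 breaks and C1-N9 breaks, and the drawing shows no bond forming between atoms that were apart. C8-C1 rises to a double bond, and N9-C2 rises to a double bond. The reactant `C[N:9]1[CH2:1][C:8](C)(C)[C:2]1=O` is a four-membered ring. In that ring C2 carries the carbonyl oxygen, C8 carries two methyl groups and N9 carries one. The two breaking bonds share no atom, so the ring comes apart into two molecules: C1 and C8 leave in `C=C(C)C`, N9 and C2 in `CN=C=O`. The step drawn here, read from left to right, is a [2+2] cycloreversion of a beta-lactam to an alkene and an isocyanate.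

Your question now splits into three. From which point is the barrier counted? What does it become when the same geometries are taken to other levels? What happens to it when a continuum medium surrounds the molecule?

Any energy needs its terms stated. The level is ωB97M-V/def2-TZVP//B3LYP-D3(BJ)/def2-SVP in the gas phase, the energies are given in electronic energy and a barrier is counted from the reactant at its lowest located minimum, unless something else is named. Under these terms the calculation gives a barrier of 60.5 kcal/mol in electronic energy above the reactant at its lowest located minimum at ωB97M-V/def2-TZVP//B3LYP-D3(BJ)/def2-SVP in the gas phase.

Now the starting point. One molecule stands on the left of the arrow. The same saddle point also carries a barrier of 60.5 kcal/mol in electronic energy above the minimum at the reactant end of the path at ωB97M-V/def2-TZVP//B3LYP-D3(BJ)/def2-SVP in the gas phase.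

Next, hold the geometries still and let the method for the energy vary. On the geometries optimised at B3LYP-D3(BJ)/def2-SVP, the saddle point's and those of the minima on both sides, the barrier in electronic energy above the reactant at its lowest located minimum in the gas phase comes to 58.2 kcal/mol at B3LYP-D3(BJ)/def2-SVP, 55.9 kcal/mol at B3LYP/6-31G(d), 53.5 kcal/mol at B3LYP-D3(BJ)/def2-TZVP, 62.4 kcal/mol at ωB97X-D/def2-TZVP and 60.5 kcal/mol at ωB97M-V/def2-TZVP. Each of these can also be read as a shift against the level on which the geometries were optimised. From B3LYP-D3(BJ)/def2-SVP to B3LYP/6-31G(d)//B3LYP-D3(BJ)/def2-SVP the barrier, counted from the reactant at its lowest located minimum, falls by 2.3 kcal/mol; both barriers are in electronic energy in the gas phase. Next, from B3LYP-D3(BJ)/def2-SVP to B3LYP-D3(BJ)/def2-TZVP//B3LYP-D3(BJ)/def2-SVP the barrier, counted from the reactant at its lowest located minimum, falls by 4.7 kcal/mol; both barriers are in electronic energy in the gas phase. Then, from B3LYP-D3(BJ)/def2-SVP to ωB97X-D/def2-TZVP//B3LYP-D3(BJ)/def2-SVP the barrier, counted from the reactant at its lowest located minimum, rises by 4.2 kcal/mol; both barriers are in electronic energy in the gas phase.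

The medium comes last, and the reference is again the level of the geometries. At B3LYP-D3(BJ)/def2-SVP, in electronic energy, a conductor-like polarizable continuum model of acetonitrile in place of the gas phase raises the barrier, counted from the reactant at its lowest located minimum, by 1.3 kcal/mol. With the second model of that solvent, at B3LYP-D3(BJ)/def2-SVP, in electronic energy, the SMD (solvation model based on density) continuum model of acetonitrile in place of the gas phase raises the barrier, counted from the reactant at its lowest located minimum, by 1.4 kcal/mol. Turning to the other solvent, at B3LYP-D3(BJ)/def2-SVP, in electronic energy, a conductor-like polarizable continuum model of toluene in place of the gas phase moves the barrier, counted from the reactant at its lowest located minimum, by 0.7 kcal/mol: the two values count as about the same. Alongside it, at B3LYP-D3(BJ)/def2-SVP, in electronic energy, the SMD (solvation model based on density) continuum model of toluene in place of the gas phase raises the barrier, counted from the reactant at its lowest located minimum, by 1.3 kcal/mol.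

Where does the step lead once the saddle point is passed? The step has a 13.5 kcal/mol reaction energy in electronic energy between the minima at the two ends of the path at ωB97M-V/def2-TZVP//B3LYP-D3(BJ)/def2-SVP in the gas phase. The path also carries an 11.6 kcal/mol reaction energy in electronic energy between the minima at the two ends of the path at B3LYP-D3(BJ)/def2-SVP in the gas phase.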